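Start with what sits on the reacting carbons of `CCOC(=O)[C@:1](C)([CH2:5][CH:3]=[CH2:9])[CH:8]=[CH2:2]`. C1 has four carbon neighbours: a methyl group, the carbon of the ethyl ester group, the methylene C5 and the vinyl carbon C8. C5 is joined to C3, and C3 carries a double bond to the terminal methylene C9. C8 carries a double bond to the other terminal methylene, C2. In the product `CCOC(=O)/[C:1](C)=[CH:8]\[CH2:2][CH2:9][CH:3]=[CH2:5]` the two chain ends are tied to each other and C1 has let go of C5. So C9-C2 forms and C5-C1 breaks. C1-C8 rises to a double bond, next to the ester group, and C3-C5 rises to a double bond at the new chain end. C9-C3 drops to a single bond, and C8-C2 drops to a single bond. At the transition state the reacting atoms form a ring of six atoms, a chair.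

What would one expect from the drawing alone? The forecaster reasoned that the ester group and the vinyl arm on C1 should both stabilise a carbon that is losing a bond. It therefore expected C5-C1 to change before C9-C2. The forecaster thought the step should release energy, since the product would have a double bond conjugated with the ester group. It expected an early transition state for that reason. For the height of the climb, the forecaster reasoned that the groups on C1 should bring the cost somewhat below that of an unsubstituted rearrangement of this type. The forecaster pictured a single pass over a single transition state, and it expected no intermediate on the way.

Now the path itself, and two conventions to read it by. For the energies, unless something else is named, an energy here is an electronic energy at B3LYP-D3(BJ)/def2-SVP in the gas phase, and a barrier is counted from the minimum at the reactant end of the path. For the bonds, the bond orders are of Wiberg's kind, in the IAO basis and the charges are IAO charges.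

Look at the distance between the two terminal methylenes and at the bond from C1 to its methylene neighbour, near the reactant end of the path. 1% into the stretch of the path in which the bonds change, the electronic energy at B3LYP-D3(BJ)/def2-SVP in the gas phase stands at 7.2 kcal/mol above the minimum at the reactant end of the path; C9-C2 is 2.74 Å long (bond order 0.04), C5-C1 is 1.61 Å long (0.90).

The next thing to look for is the top. In the calculation the transition state lies at 52% of the stretch of the path in which the bonds change. On the placement of that top, the blind forecast that the transition state would be early does not hold: judged by how far the bond changes have come, the transition state is central.

How high is it? The path's own level gives a barrier of 25.5 kcal/mol in electronic energy above the minimum at the reactant end of the path at B3LYP-D3(BJ)/def2-SVP in the gas phase. A single-point energy on the same geometries yields a barrier of 33.5 kcal/mol in electronic energy above the minimum at the reactant end of the path at ωB97M-V/def2-TZVP//B3LYP-D3(BJ)/def2-SVP in the gas phase. The blind forecast of 30.0 kcal/mol for the barrier in electronic energy above the minimum at the reactant end of the path at B3LYP-D3(BJ)/def2-SVP in the gas phase came out 4.5 kcal/mol too high.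

Then the question of sequence, which the midpoints of the two sigma bonds address. C5-C1 reaches half of its change at 48% of the stretch of the path in which the bonds change, and C9-C2 reaches half of its change at 59% of that stretch. As for which bond goes when, the blind forecast that C5-C1 would change before C9-C2 along the path has the numbers leaning in its favour: they put C5-C1 ahead, though not by enough on every measure for a firm call.

Does the path pause anywhere between the two ends? The forecast that the path would run in one stage holds: along the path the bonds change in one stage.

What remains is the product end, with the same two distances to look at. 98% into the stretch of the path in which the bonds change, the electronic energy at B3LYP-D3(BJ)/def2-SVP in the gas phase stands at 4.0 kcal/mol above the minimum at the reactant end of the path; C9-C2 is 1.62 Å long (bond order 0.91), C5-C1 is 2.58 Å long (0.05).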